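Notes to self on this step: `CC[C:2](C)=[N+:4]=[N-:9].O=C(C(F)(F)F)[CH:3]=[CH2:5]>>CC[C@@:2]1(C)[N:4]=[N:9][C@H:3](C(=O)C(F)(F)F)[CH2:5]1`.

Bonds to make: C2-C5 and N9-C3, each a new single bond between the two molecules. Bonds to give up: C2-N4 drops to a single bond, and C5-C3 drops to a single bond. As drawn, from left to right, this step is a 1,3-dipolar cycloaddition of a diazo compound to an alkene.

Left side, the diazo compound: C2 carries a methyl and an ethyl group and is double-bonded to N4, which bears the formal plus charge; N9 is the terminal nitrogen, with the formal minus charge. Left side, the alkene: it is also a ketone, with C3 carrying one hydrogen and a trifluoroacetyl group, and C5 as the methylene end.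

Right side, one neutral molecule: a five-membered ring of three carbons and two nitrogens, running C2, N4, N9, C3, C5, with a double bond between the two nitrogens and no formal charges. In it C2 bears the methyl and ethyl groups, C3 bears the hydrogen and the trifluoroacetyl group, and C5 is a methylene link between them. Both C2 and C3 are drawn as stereocentres with a defined configuration.

A reaction energy is the difference between the separate, relaxed molecules of the two sides; only the level of the energy changes: the geometries are those of B3LYP-D3(BJ)/def2-SVP; the comparison is of electronic energies in the gas phase. The reaction energy of this step is -34.2 kcal/mol at B3LYP-D3(BJ)/def2-SVP, -29.2 kcal/mol at B3LYP-D3(BJ)/def2-TZVP, a shift of +5.0 kcal/mol. Over 719 counted steps of this class, the median shift is +4.7 kcal/mol, with eight of ten between +3.8 kcal/mol and +6.3 kcal/mol; this step, one of those counted, lies inside that span. For a further step of this class, its reaction energy at B3LYP-D3(BJ)/def2-SVP plus 4.7 kcal/mol stands for the one at B3LYP-D3(BJ)/def2-TZVP; the margin is 1.6 kcal/mol, as far as that span reaches from the median; the margin is on the shift between the two levels alone, not on how accurate either level is. Applied to this step, the rule turns -34.2 kcal/mol into -29.5 kcal/mol (plus 4.7 kcal/mol); the value computed at B3LYP-D3(BJ)/def2-TZVP is -29.2 kcal/mol; 0.3 kcal/mol apart, inside the margin. B3LYP-D3(BJ)/def2-TZVP puts this step's reaction energy too high: on the same geometries ωB97M-V/def2-TZVP gives -40.5 kcal/mol.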